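`C[Si](C)(C)C[CH2:6][C:4][O:3]C`

A methoxy group sits on C4, and a trimethylsilylmethyl group sits on C6. Apart from hydrogen on C6, those are the only groups at the reacting atoms, and the step is drawn as `C[Si](C)(C)C[CH2:6][C:4][O:3]C>>C[Si](C)(C)C/[CH:6]=[CH:4]/[O:3]C`. As drawn, from left to right, this step is a 1,2-shift of hydrogen in a singlet carbene.

What is the starting molecule? It is an open chain that ends at C4. As drawn, C4 carries two bonds, one to O3 and one to C6, and it bears no hydrogen. O3 bears a methyl group. C6 bears two hydrogens, H6 and one other, and its remaining bond goes to a methylene carbon. That methylene carbon is bonded to the silicon atom, which bears three methyl groups. Silicon thus stands one carbon away from C6.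

What is the product? It is an open chain as well, an enol ether and an allylsilane in one molecule. C4 and C6 are now joined by a double bond. C4 bears the methoxy group and the former H6. C6 bears its one remaining hydrogen and the trimethylsilylmethyl group.

Which bonds change? H6 is the atom that moves, between two neighbouring carbons. H6-C4 forms. H6-C6 breaks. C6-C4 rises to a double bond. O3-C4 is drawn as a single bond on both sides.

What does a count of the hydrogens add? C6 goes from two hydrogens to one, and C4 goes from none to one. One molecule goes in and one comes out, with the same atoms, so the step is an isomerisation.

Where on its path does the saddle point of this hydrogen shift lie, and where does that place the step among its like?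

How far a bond has come means the share that it has made of its change in Wiberg bond order between the path's two ends; energies are electronic, at B3LYP-D3(BJ)/def2-SVP, in the gas phase, counted from the minimum at the reactant end of the path. The barrier comes to 19.6 kcal/mol, the reaction energy to -49.3 kcal/mol. The saddle point has H6-C4 at 1.30 Å (bond order 0.48) and H6-C6 at 1.35 Å (bond order 0.43). At the saddle point the two forming and breaking bonds have come 51% of their way on the mean; its class, 74 steps computed alike, has a median of 48%, with eight of ten from 38% to 52%: this step lies at the upper edge of that span, within a point of its end. Up to a reaction energy of -53.6 kcal/mol, their median, these steps make up the more downhill half, with saddle points at a median of 44%; the other half at 51%: in this class the bonds have come less far at the saddle points of the more downhill steps; this step is of the less downhill half. Three classes, computed alike and ordered by their median reaction energies, each with that median and, behind it, the median of how far the bonds have come at its saddle points: this step's own class, 74 steps: -53.6 kcal/mol, 48%; 90 steps of the kind a [3,3]-sigmatropic rearrangement of an allylic imidate to an amide (the Overman type): -19.1 kcal/mol, 45%; 164 steps of the kind a [2+2] cycloreversion of a beta-lactone to a ketene and a carbonyl compound: +25.2 kcal/mol, 62%. A next step of this step's class has 10 points to allow for around the class's median: eight of ten or more of its steps keep within that; less far the more downhill that next step is.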